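Question: which bonds change between the labelled atoms of this step, and what barrier does the step carry? The reactant `N#Cc1cccc([C:9]2=[C:5](Cl)[C:3](=[O:2])[C:7](=[O:4])[O:10]2)c1` has a chlorine atom on C5 and, on C9, a benzene ring with a cyano group in the meta position. C9 also bears the ring oxygen O10, C3 bears the carbonyl oxygen O2, and C7 bears the carbonyl oxygen O4. The ring as drawn has five members, in the sequence O10, C9, C5, C3, C7. Drawn as a whole, the reaction is `N#Cc1cccc([C:9]2=[C:5](Cl)[C:3](=[O:2])[C:7](=[O:4])[O:10]2)c1>>N#Cc1cccc([C:9]([C:5](Cl)=[C:3]=[O:2])=[O:10])c1.[C-:7]#[O+:4]`. The step drawn here, read from left to right, is a loss of carbon monoxide from a furan-2,3-dione to an alpha-oxoketene.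

Of the ring atoms, C3 and C7 are neighbouring carbonyl carbons, and C7 is the carbon of a cyclic ester, with O10 as its single-bonded oxygen. C5 and C9 are joined by the one carbon-carbon double bond of the ring, and neither carries a hydrogen. Two bonds break, O10-C7 and C7-C3, and these are the two ring bonds at C7. No new bond forms between atoms that were apart in the reactant; the remaining changes lie in bonds already present. C7 and O4 leave as the carbon monoxide `[C-:7]#[O+:4]`, in which C7-O4 is drawn as a triple bond, with a negative formal charge on C7 and a positive one on O4. The five-membered ring is gone in `N#Cc1cccc([C:9](=[O:10])[C:5](Cl)=[C:3]=[O:2])c1`, an open chain whose C9 is a ketone carbon: O10-C9 rises to a double bond, and C9 keeps the benzene ring. C5-C9 drops to a single bond, C3-C5 rises to a double bond, C5 keeps its chlorine, and C3, now bonded to C5 and O2 alone, is the central carbon of a ketene unit with two double bonds.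

Electronic energies in the gas phase, barriers from the reactant at its lowest located minimum; both levels on geometries from B3LYP-D3(BJ)/def2-SVP. -3.8 kcal/mol: by so much this step's barrier moves from B3LYP-D3(BJ)/def2-SVP, 34.1 kcal/mol, to B3LYP-D3(BJ)/def2-TZVP, 30.3 kcal/mol. Over 219 steps of the class, computed alike, that change has a median of -3.4 kcal/mol; its middle eight tenths run from -4.3 kcal/mol to -2.9 kcal/mol: this step lies inside that span. In eight of ten or more of these steps the class's median, added to the barrier at B3LYP-D3(BJ)/def2-SVP, gave the barrier at B3LYP-D3(BJ)/def2-TZVP to within 0.9 kcal/mol: on a next step of the class computed alike allow for that much. This step's own sum, 30.7 kcal/mol, misses its barrier at B3LYP-D3(BJ)/def2-TZVP by 0.4 kcal/mol: within the allowance.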